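`C/[CH:8]=[CH:4]\N.[H]/N=[C:7](/C)[NH2:6]`

Notes to self, four-membered saddle point. The reacting atoms C7, N6, C4 and C8 form a ring of four atoms at the saddle point, and every bond that changes lies in that ring. The reaction as labelled is `C/[CH:8]=[CH:4]\N.[H]/N=[C:7](/C)[NH2:6]>>[H]/N=[C:7](/C)[C@H:8](C)[CH:4](N)[NH2:6]`.

Reading the structures: `C/[CH:8]=[CH:4]\N` carries an amino group on C4 and a methyl group on C8, with a double bond drawn between these two carbons. In `[H]/N=[C:7](/C)[NH2:6]`, C7 holds the imine nitrogen, a methyl group and the amino nitrogen N6. In the product `[H]/N=[C:7](/C)[C@H:8](C)[CH:4](N)[NH2:6]`, C7 is attached to C8, and N6 sits on C4 beside the amino group that was already there. So C7-C8 forms, N6-C4 forms, C7-N6 breaks, and C4-C8 drops to a single bond. Two bonds form and one breaks, all in the same step. The amidine is cut between C7 and N6, and its two fragments end up on neighbouring carbons of the former alkene.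

The saddle point and the minima on both sides were optimised at B3LYP-D3(BJ)/def2-SVP; every other level is a single point on those geometries. Convention for the energies: barriers are counted from the separated molecules; unless something else is named they are given in electronic energy, in the gas phase, at B3LYP-D3(BJ)/def2-SVP.

Questions to keep open while reading on. How high is the barrier for this four-atom exchange? By how much does the number differ when another level is applied to the same geometries?

Shifts come ahead of the absolute values, starting with the level that shares the basis set of the optimisation. Set against B3LYP-D3(BJ)/def2-SVP, B3LYP/def2-SVP//B3LYP-D3(BJ)/def2-SVP raises the barrier, counted from the separated molecules, by 7.5 kcal/mol, both in electronic energy in the gas phase. Next in line, set against B3LYP-D3(BJ)/def2-SVP, M06-2X/def2-TZVP//B3LYP-D3(BJ)/def2-SVP raises the barrier, counted from the separated molecules, by 3.7 kcal/mol, both in electronic energy in the gas phase. For the remaining level, set against B3LYP-D3(BJ)/def2-SVP, ωB97M-V/def2-TZVP//B3LYP-D3(BJ)/def2-SVP raises the barrier, counted from the separated molecules, by 2.6 kcal/mol, both in electronic energy in the gas phase.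

Now the barriers themselves, in the same sequence of levels: on the geometries optimised at B3LYP-D3(BJ)/def2-SVP, the saddle point's and those of the minima on both sides, the barrier in electronic energy above the separated molecules in the gas phase comes to 51.9 kcal/mol at B3LYP-D3(BJ)/def2-SVP, 59.4 kcal/mol at B3LYP/def2-SVP, 55.6 kcal/mol at M06-2X/def2-TZVP and 54.5 kcal/mol at ωB97M-V/def2-TZVP.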